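`[N-:5]=[N+:6]=[O:9].Fc1cc(F)cc(C[C:4]#[CH:1])c1`

At the alkyne end of the drawing, C1 carries one hydrogen and C4 carries a methylene group, which links it to a phenyl ring with two fluorines, each meta to that methylene, in the reaction `[N-:5]=[N+:6]=[O:9].Fc1cc(F)cc(C[C:4]#[CH:1])c1>>Fc1cc(F)cc(C[c:4]2[n:5][n:6][o:9][cH:1]2)c1`. As drawn, from left to right, this step is a 1,3-dipolar cycloaddition of nitrous oxide to an alkyne. The left side holds two molecules. The first, `[N-:5]=[N+:6]=[O:9]`, is a chain of three atoms with N6 in the middle, drawn with a double bond to N5 and another to O9, a formal negative charge on N5 and a formal positive charge on N6. The second, `[CH:1]#[C:4]Cc1cc(F)cc(F)c1`, is the terminal alkyne, with its triple bond between C1 and C4. The right side holds one molecule, `Fc1cc(F)cc(C[c:4]2[cH:1][o:9][n:6][n:5]2)c1`, built around a ring of five atoms: C4, N5, N6, O9 and C1. Neither N5 nor N6 carries a formal charge there. Two bonds form. O9-C1 ties the oxygen end of the chain to the alkyne carbon bearing the hydrogen, and N5-C4 ties the nitrogen end to the alkyne carbon bearing the methylene group. With the ring drawn in alternating bonds, O9-N6 drops to a single bond and C1-C4 drops from a triple bond to a double bond. Throughout this class two molecules become one; everything here is at B3LYP-D3(BJ)/def2-SVP in the gas phase, the geometries and harmonic frequencies too; a reaction energy here is the product side's energy less the reactant side's, taken between the separate, relaxed molecules of the two sides. The correction of this step is +3.8 kcal/mol: its reaction energy is -44.7 kcal/mol in electronic energy and -40.9 kcal/mol with zero-point energy. Every vibration keeps some energy even at absolute zero, its zero-point energy; two molecules end as one, so free motion has turned into further vibrations, and the product side holds more zero-point energy. Across all classes, over 22,029 computed steps in which two molecules become one (none larger than 28 non-hydrogen atoms), the middle one of the corrections is +4.5 kcal/mol; four in five stay between +3.4 kcal/mol and +5.6 kcal/mol; for a similar step of a class not counted here: add 4.5 kcal/mol to its electronic reaction energy; margin 1.1 kcal/mol. That margin comes from the classes counted, most of them cycloadditions, and holds less often outside them. Narrowed to this class (56 counted steps) the median correction is +3.5 kcal/mol and four in five fall between +3.2 kcal/mol and +3.9 kcal/mol; this step lies inside that range. To estimate the reaction energy with zero-point energy of a further step of this class, add 3.5 kcal/mol to its electronic reaction energy and allow 0.4 kcal/mol (how far that range reaches from its median); both margins are on the correction between the two kinds of energy, neither on the level's own error. For this step the coarser estimate is -40.2 kcal/mol, the computed value -40.9 kcal/mol: 0.7 kcal/mol away, inside the coarser rule's margin of 1.1 kcal/mol. The class's rule yields -44.7 kcal/mol plus 3.5 kcal/mol, that is -41.2 kcal/mol, and leaves 0.3 kcal/mol to the computed -40.9 kcal/mol: inside the class's margin of 0.4 kcal/mol; on this step the class's rule is the closer of the two.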